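Question: for the rearrangement `C[C:9](C)([CH:5]=O)/[CH:4]=[CH:1]\O>>C[C:9](C)=[CH:4][CH:1](O)[CH:5]=O`, follow the changing bonds along the computed path and state where the saddle point lies, in which order the bonds change and how high the barrier is.

Answer. One bond has to be made and one has to be broken. C1-C5 forms, and C9-C5 breaks. The structures show what this amounts to. In the reactant `C[C:9](C)([CH:5]=O)/[CH:4]=[CH:1]\O`, C9 is a quaternary carbon that carries two methyl groups, the aldehyde carbon C5 and the alkene carbon C4. C4 is doubly bonded to C1, and C1 bears the hydroxyl group. In the product `C[C:9](C)=[CH:4][CH:1](O)[CH:5]=O`, the aldehyde group stands on C1, next to the hydroxyl group, and C9 keeps only its two methyl groups and C4. The aldehyde group thus moves from one end of the three-carbon unit C9, C4, C1 to the other end. The double bond moves the opposite way. C9-C4 rises to a double bond, and C1-C4 drops to a single bond. The reacting atoms C1, C4, C9 and C5 form a ring of four atoms at the transition state.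

Three things are open. Where on the path does the transition state lie? Does the aldehyde carbon leave C9 and reach C1 in one motion, or does one of the two changes run ahead of the other? How high is the barrier?

Two conventions are needed for the walk along the path. For the energies, the level is B3LYP-D3(BJ)/def2-SVP in the gas phase and the energies are given in electronic energy, unless something else is named; a barrier is counted from the minimum at the reactant end of the path. For the bonds, by bond order is meant the Wiberg bond order in the IAO basis.

The place to look at on the reactant side is C5, which is still attached to C9 while C1 lies across the ring. In the calculation, at 24% of the stretch of the path in which the bonds change the electronic energy at B3LYP-D3(BJ)/def2-SVP in the gas phase is 40.1 kcal/mol above the minimum at the reactant end of the path, with C1-C5 at 2.33 Å (bond order 0.14), C9-C5 at 1.83 Å (0.68).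

What to look at next is the top of the profile and its place between the two ends. According to the computed path, the transition state lies at 49% of the stretch of the path in which the bonds change. At that place C5 stands between its old partner and its new one: at 49% of the stretch of the path in which the bonds change the electronic energy at B3LYP-D3(BJ)/def2-SVP in the gas phase is 54.3 kcal/mol above the minimum at the reactant end of the path, with C1-C5 at 2.06 Å (bond order 0.35), C9-C5 at 2.13 Å (0.33).

Now the question of sequence can be taken up. As for the two bonds to C5, along the path C1-C5 lags behind C9-C5. The course of each bond locates this on the path: C9-C5 reaches half of its change at 38% of the stretch of the path in which the bonds change, and C1-C5 reaches half of its change at 58% of that stretch.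

The height of the profile comes out as a 54.3 kcal/mol barrier in electronic energy above the minimum at the reactant end of the path at B3LYP-D3(BJ)/def2-SVP in the gas phase. A single-point energy on the same geometries yields a 58.4 kcal/mol barrier in electronic energy above the minimum at the reactant end of the path at ωB97M-V/def2-TZVP//B3LYP-D3(BJ)/def2-SVP in the gas phase.

What remains is the product end, where the aldehyde carbon is to be sought on C1 and the distance to C9 tells how far it has moved away. There, at 100% of the stretch of the path in which the bonds change the electronic energy at B3LYP-D3(BJ)/def2-SVP in the gas phase is 25.2 kcal/mol above the minimum at the reactant end of the path, with C1-C5 at 1.58 Å (bond order 0.88), C9-C5 at 2.59 Å (0.06).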